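`C#[C:5][CH2:2][N:8](N=C)[CH3:3]`

Three groups sit on N8 of the reactant `C#[C:5][CH2:2][N:8](N=C)[CH3:3]`: a propargyl group, joined through its methylene carbon C2; a methyl group, C3, which carries H3; and a methylideneamino group, whose unlabelled nitrogen is bonded to N8 and doubly bonded to a terminal methylene carbon. The step as drawn is `C#[C:5][CH2:2][N:8](N=C)[CH3:3]>>C=N[N+:8](=[CH2:3])[CH2-:2].C#[CH:5]`. The steps of its class are taken from two public data sets and computed anew: those in which the same pattern of bonds between the same elements forms, breaks and changes in order.

N8 is a neutral nitrogen with three single bonds, and none of its three neighbours carries a formal charge. C2 lies between N8 and C5. C5 is the internal carbon of the alkyne, triply bonded to the terminal carbon, which carries one hydrogen. C3 has three hydrogens, and H3 is the one that is transferred. In the reactant, C3 and C5 are linked through N8 and C2.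

One molecule gives two in this step. H3 leaves C3 and arrives at C5: the C3-H3 bond breaks and the C5-H3 bond forms. The C2-C5 bond breaks in the same step, which divides the propargyl group. Its two alkyne carbons depart as `C#[CH:5]`, in which C5 carries the former H3 where it carried C2. The other product is `C=N[N+:8](=[CH2:3])[CH2-:2]`. In it, C3-N8 rises to a double bond, N8 bears a formal positive charge, and C2, a methylene carbon, bears a formal negative charge. C2-N8 is drawn as a single bond on both sides. The methylideneamino group on N8 is drawn alike on both sides. At the saddle point, the reacting atoms C5, C2, N8, C3 and H3 form a ring of five atoms.

Counted from the minimum at the reactant end of the path: electronic energies, gas phase, geometries from B3LYP-D3(BJ)/def2-SVP throughout. At B3LYP/def2-SVP this step's barrier is 71.3 kcal/mol, at B3LYP-D3(BJ)/def2-SVP 71.2 kcal/mol: a move by -0.1 kcal/mol. Over 79 steps of the class, computed alike, that change has a median of -0.2 kcal/mol; its middle eight tenths run from -0.6 kcal/mol to +0.7 kcal/mol: this step lies inside that span. The class's median move, -0.2 kcal/mol, is small: what counts on a next step of this class computed alike is the allowance: the barrier at B3LYP/def2-SVP with the median added came within 0.9 kcal/mol of the barrier at B3LYP-D3(BJ)/def2-SVP in eight of ten or more of these steps. This step's own sum, 71.1 kcal/mol, misses its barrier at B3LYP-D3(BJ)/def2-SVP by 0.1 kcal/mol: within the allowance; with nothing added the two barriers lie 0.1 kcal/mol apart; this step is itself among the 79 steps counted.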